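At what point between reactants and product does the transition state of this step lie: `N#CC[C:6](CC#N)=[O+:4][O-:5].Brc1ccc(C[OH:1])cc1>>N#CC[C:6](CC#N)([O:4][OH:5])[O:1]Cc1ccc(Br)cc1`?

The step drawn here, read from left to right, is an addition of the O-H bond of a single water or alcohol molecule across a carbonyl oxide, computed in the gas phase. Here partner A is `N#CC[C:6](CC#N)=[O+:4][O-:5]`, which bears O4, O5 and C6, and partner B is `[OH:1]Cc1ccc(Br)cc1`, which bears O1 and H1.

In partner A, C6 carries two methylene groups, each bearing a cyano group, and a double bond to O4. O4 bears the formal positive charge and O5 the formal negative one. In partner B, O1 carries H1 and stands on a methylene group attached to a benzene ring with a bromine atom para to it.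

Reading across the arrow, two bonds form, C6-O1 and O5-H1, and O1-H1 breaks. C6-O4 drops to a single bond. In the product, C6 holds O1 and O4, and the chain from O4 ends in O5 and H1. The drawing leaves several things open. How stretched are the reacting bonds at the saddle point? Which partner gives electrons? What does the step cost?

The optimised saddle point has lengths of 1.99 Å for C6-O1 and 1.47 Å for O5-H1 and 1.07 Å for O1-H1 at the transition state. The breaking bond starts out with an O1-H1 distance of 0.99 Å at the reactant end of the path. The new bonds end with a C6-O1 distance of 1.40 Å at the product end of the path and an O5-H1 distance of 0.98 Å.

Lengths are one measure of progress, and bond orders are another. For these, the bond orders are of Wiberg's kind, in the IAO basis and the charges are IAO charges, at B3LYP-D3(BJ)/def2-SVP. The three reacting bonds show a C6-O1 bond order of 0.35 at the transition state, an O5-H1 bond order of 0.27 and an O1-H1 bond order of 0.61.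

How do the two bonds to H1 compare? Here O5-H1 has made 23% of its change in bond order, and O1-H1 has made 20% of its change in bond order. O5-H1 and O1-H1 are about equally far along at the transition state. For the bond to carbon, C6-O1 has made 35% of its change in bond order at the transition state. Over the whole set, the three forming and breaking bonds have made 26% of their change in bond order on average. The opening question now has its answer: this is an early transition state. Along the way, the path has a single stage.

Which way does charge move? In the calculation, partner B has given up 0.09 e of charge at the transition state, and partner A has taken up 0.09 e of charge at the transition state. The frontier orbitals give the same direction of flow a number: the gap from the HOMO of partner B to the LUMO of partner A at B3LYP-D3(BJ)/def2-SVP, 3.5 eV, is smaller than the gap from the HOMO of partner A to the LUMO of partner B at B3LYP-D3(BJ)/def2-SVP, 6.7 eV.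

The energies come next, and unless something else is named, barriers are counted from the separated molecules and given in enthalpy, in the gas phase, at ωB97M-V/def2-TZVP//B3LYP-D3(BJ)/def2-SVP.

What does it cost to bend each partner into shape? The electronic distortion energy of partner A at B3LYP-D3(BJ)/def2-SVP in the gas phase, 19.7 kcal/mol, is larger than that of partner B, 8.8 kcal/mol. Once bent, the partners meet with an electronic interaction energy of -39.4 kcal/mol between the two distorted partners at the transition state at B3LYP-D3(BJ)/def2-SVP in the gas phase.

How high is the barrier? The calculation gives a barrier of 7.1 kcal/mol at ωB97M-V/def2-TZVP//B3LYP-D3(BJ)/def2-SVP in the gas phase, in enthalpy, above the complex of the two partners, and a barrier of -7.1 kcal/mol at ωB97M-V/def2-TZVP//B3LYP-D3(BJ)/def2-SVP in the gas phase, in enthalpy, above the separated molecules.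

Counted from the separated molecules this barrier is negative: the two first bind to a complex 14.2 kcal/mol below them, and the saddle point still lies below where they started.

Where does the step end? Its balance is a reaction energy of -51.1 kcal/mol at ωB97M-V/def2-TZVP//B3LYP-D3(BJ)/def2-SVP in the gas phase, in enthalpy, between the separate, relaxed molecules of the two sides.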